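Read the drawn structures outward from the boron, in `C[B:2](C)[C:6](C)(C)[C:3](c1ccncc1)=[O:8]` and in `CC(=O)OC[C:3]([C:6](C)(C)[B:2](C)C)=[O:8]`. B2 carries two methyl groups and is bonded to C6. C6 carries two further methyl groups and is bonded to the carbonyl carbon C3, whose oxygen is O8. The 4-pyridyl member reacts as `C[B:2](C)[C:6](C)(C)[C:3](c1ccncc1)=[O:8]>>C[B:2](C)[O:8][C:3](c1ccncc1)=[C:6](C)C`, and the acetoxymethyl member has the same reacting atoms. B2-O8 forms and B2-C6 breaks. C6-C3 rises to a double bond and C3-O8 drops to a single bond.

What is changed? The group on C3 and nothing else: a 4-pyridyl ring in one member, an acetoxymethyl chain in the other. That group sits on C3, the atom bonded to both C6 and O8, next to the atoms that gain or lose a bond to boron.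

What should that group do to the barrier? The forecaster pictured negative charge spreading over C6, C3 and O8 as the boron leaves C6. It reasoned, mistakenly, that the 4-pyridyl ring could spread this charge by conjugation; the ring sits on the middle atom, C3, and resonance puts the charge only on the ends, C6 and O8. The acetoxymethyl group would offer only a weak inductive pull through a saturated carbon. The forecaster also thought that its ester oxygens could reach back to the boron and deepen the lowest reactant minimum. The forecaster expected the 4-pyridyl member to have the lower barrier, and it guessed a size for the gap between the two.

Unless something else is named, an energy here is an electronic energy at ωB97M-V/def2-TZVP on geometries from B3LYP-D3(BJ)/def2-SVP in the gas phase and a barrier is counted from the reactant at its lowest located minimum. The blind forecast that the 4-pyridyl member would have the lower barrier holds: the barrier in electronic energy above the reactant at its lowest located minimum at ωB97M-V/def2-TZVP//B3LYP-D3(BJ)/def2-SVP in the gas phase for the 4-pyridyl member, 9.9 kcal/mol, is lower than that for the acetoxymethyl member, 14.1 kcal/mol. For the size of the gap, the blind forecast of 2.5 kcal/mol for the gap by which the 4-pyridyl member would lie below the other, both barriers taken in electronic energy above the reactant at its lowest located minimum at ωB97M-V/def2-TZVP//B3LYP-D3(BJ)/def2-SVP in the gas phase, came out 1.7 kcal/mol too small, which counts as a hit. Between the two members, the barrier in electronic energy above the reactant at its lowest located minimum at ωB97M-V/def2-TZVP//B3LYP-D3(BJ)/def2-SVP in the gas phase of the acetoxymethyl member lies 4.2 kcal/mol above that of the 4-pyridyl member.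

Next come the two transition states. Bond orders are Wiberg bond orders in the IAO basis and charges are IAO charges, at B3LYP-D3(BJ)/def2-SVP. How far have B2-O8 and B2-C6 come there? The mean share of their change in bond order that the two forming and breaking bonds have made at the transition state of the 4-pyridyl member, 44%, is smaller than that at the transition state of the acetoxymethyl member, 53%. On the position along the path, the transition state is central in both members.

How evenly do the two bonds change within each member? The 4-pyridyl member has a synchronicity of 0.92 at the transition state of the 4-pyridyl member. The acetoxymethyl member has a synchronicity of 0.87 at the transition state of the acetoxymethyl member.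

What charge do the reacting atoms carry at that point? The two members are about the same in the charge on B2, the charge on C6 and the charge on O8, all at the transition state.

Where does the step end? Each member ends, as drawn, with boron on O8 and a double bond between C3 and C6. For the energy of that end point, the reaction energy in electronic energy between the reactant and the product, each at its lowest located minimum at ωB97M-V/def2-TZVP//B3LYP-D3(BJ)/def2-SVP in the gas phase for the 4-pyridyl member, -21.8 kcal/mol, and that for the acetoxymethyl member, -21.1 kcal/mol, are about the same.

A second pair of barriers closes the comparison. The barrier in electronic energy above the reactant at its lowest located minimum at B3LYP-D3(BJ)/def2-SVP in the gas phase for the 4-pyridyl member, 10.2 kcal/mol, is lower than that for the acetoxymethyl member, 15.1 kcal/mol.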